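Look with me at what the forecaster had on the desk: the two structures and the bonds that change, and not one number of the calculation. What stayed hidden? Every energy, every length, every bond order. Here is the step as drawn: `C[SiH:9](C)[C:3](c1ccccc1)=[O:8]>>C[SiH:9](C)[O:8][C:3]c1ccccc1`. As drawn, from left to right, this step is a 1,2-shift of silicon from carbon to oxygen in an acylsilane.

Read the drawing with me. On the left, C3 carries the phenyl ring and a double bond to O8, and Si9 with its two methyl groups is bonded to C3. On the right, Si9 is bonded to O8, and C3 has only two neighbours, the phenyl ring and O8. The Si9-O8 bond forms, the Si9-C3 bond breaks, and C3-O8 drops to a single bond.

What can you reason from that alone? The forecaster reasoned that silicon would strongly favour a bond to oxygen over a bond to carbon. It reasoned that the carbene left at C3 would still be a high-energy species. The forecaster concluded that the step would be uphill overall. It pictured silicon bridging C3 and O8 in a three-membered arrangement. It thought that silicon would tolerate this tight geometry better than carbon. It argued that the carbene in the making and the silicon-carbon bond giving way would both have to be paid for at the saddle point. The forecaster guessed a figure for the barrier from those costs. How long should the two bonds be at that point? The forecaster expected the silicon-carbon bond to be stretched beyond its normal value. It expected the silicon-oxygen bond to be still somewhat longer than in the final siloxy group. The forecaster concluded that the transition state would be late.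

Now to the calculation. Unless the sentence names something else, read every energy as electronic energy at ωB97M-V/def2-TZVP on geometries from B3LYP-D3(BJ)/def2-SVP in the gas phase and every barrier as measured from the minimum at the reactant end of the path.

How high is the climb? The calculation gives a 28.9 kcal/mol barrier at ωB97M-V/def2-TZVP//B3LYP-D3(BJ)/def2-SVP in the gas phase, in electronic energy, above the minimum at the reactant end of the path. The blind forecast of 30.0 kcal/mol for the barrier in electronic energy above the minimum at the reactant end of the path at ωB97M-V/def2-TZVP//B3LYP-D3(BJ)/def2-SVP in the gas phase came out 1.1 kcal/mol too high, which counts as a hit.

And the step as a whole? Computed, it comes to a 24.1 kcal/mol reaction energy at ωB97M-V/def2-TZVP//B3LYP-D3(BJ)/def2-SVP in the gas phase, in electronic energy, between the minima at the two ends of the path.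

What sort of saddle point is this? The optimised structure has a single imaginary frequency of 152i cm-1. Si9-O8 makes up 40% of the stretching of the two forming and breaking bonds in the imaginary mode, and Si9-C3 makes up 60% of the stretching of the two forming and breaking bonds in the imaginary mode.

Where does silicon stand at that point? Take the bond that is breaking. You read an Si9-C3 distance of 1.95 Å at the reactant end of the path and an Si9-C3 distance of 2.05 Å at the transition state. The forecast of 2.30 Å for Si9-C3 came out 0.25 Å too long.

Now the bond that is forming. Here the calculation has an Si9-O8 distance of 1.74 Å at the product end of the path and an Si9-O8 distance of 1.85 Å at the transition state. The forecast of 1.90 Å for Si9-O8 came out 0.05 Å too long, which counts as a hit.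

How far have the bonds come? That question needs one convention. By bond order is meant the Wiberg bond order in the IAO basis, by charge the IAO charge, at B3LYP-D3(BJ)/def2-SVP. Silicon carries a charge of 0.88 e on Si9 at the reactant end of the path and a charge of 1.10 e on Si9 at the transition state. Oxygen carries a charge of -0.40 e on O8 at the reactant end of the path and a charge of -0.48 e on O8 at the transition state. Along the path the bonds change in one stage. The saddle point shows an Si9-O8 bond order of 0.43 at the transition state, an Si9-C3 bond order of 0.49 and a C3-O8 bond order of 1.53. Si9-O8 has covered 61% of the way to its product bond order, and Si9-C3 has covered 45% of the way to its product bond order. The two forming and breaking bonds have made 53% of their change in bond order on average. The blind forecast that the transition state would be late does not hold: this is a central transition state.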